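On the left of `CCC[CH2:3][OH:9].COC[C:4](C(F)F)=[O:8]>>CCC[CH:3]=[O:9].COC[C@H:4](C(F)F)[OH:8]`, C3 carries a propyl chain, H3 and O9, and O9 carries H9. In the second molecule, C4 is the carbon of a carbonyl group: it is double-bonded to O8 and flanked by a methoxymethyl group and a difluoromethyl group. As drawn, from left to right, this step is an uncatalysed transfer of two hydrogens from an alcohol to a carbonyl group. Reading the two sides against each other, H3 passes from C3 to C4 and H9 passes from O9 to O8. Two bonds form, H3-C4 and H9-O8, and two break, H3-C3 and O9-H9. C3-O9 rises to a double bond and C4-O8 drops to a single bond. In the product `COC[C@@H:4]([OH:8])C(F)F`, C4 bears four different groups: the former H3, the hydroxyl group of O8, and the two carbon groups it carried from the start.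

The saddle point and the minima on both sides were optimised at B3LYP-D3(BJ)/def2-SVP in the gas phase, and every other level is a single point on those geometries. How high is the barrier for this one saddle point at each level? What reaction energy belongs to each level? And how far does each barrier stand from the one at the geometry's own level?

Unless the sentence names something else, read every energy as electronic energy at B3LYP-D3(BJ)/def2-SVP in the gas phase and every barrier as measured from the separated molecules. The optimisation's own level assigns the saddle point a 14.8 kcal/mol barrier at B3LYP-D3(BJ)/def2-SVP in the gas phase, in electronic energy, above the separated molecules. The first single point brings a different basis set, and it yields a 24.1 kcal/mol barrier at B3LYP/6-31G(d)//B3LYP-D3(BJ)/def2-SVP in the gas phase, in electronic energy, above the separated molecules. Another functional on the basis set of the geometry yields a 13.1 kcal/mol barrier at PBE0-D3(BJ)/def2-SVP//B3LYP-D3(BJ)/def2-SVP in the gas phase, in electronic energy, above the separated molecules. Two levels then share one basis set. The calculation assigns this hydrogen transfer a 23.4 kcal/mol barrier at M06-2X/6-311+G(d,p)//B3LYP-D3(BJ)/def2-SVP in the gas phase, in electronic energy, above the separated molecules. The other member of that pair assigns it a 23.8 kcal/mol barrier at ωB97X-D/6-311+G(d,p)//B3LYP-D3(BJ)/def2-SVP in the gas phase, in electronic energy, above the separated molecules. The sequence closes with a level on a basis set of its own, which yields a 24.7 kcal/mol barrier at ωB97M-V/def2-TZVP//B3LYP-D3(BJ)/def2-SVP in the gas phase, in electronic energy, above the separated molecules.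

Now the reaction energies, taken in the same sequence of levels. Converting the two starting molecules into the two products comes out as a reaction energy of -7.7 kcal/mol at B3LYP-D3(BJ)/def2-SVP in the gas phase, in electronic energy, between the separate, relaxed molecules of the two sides. The single points begin with a reaction energy of -7.2 kcal/mol at B3LYP/6-31G(d)//B3LYP-D3(BJ)/def2-SVP in the gas phase, in electronic energy, between the separate, relaxed molecules of the two sides, and next comes a reaction energy of -8.1 kcal/mol at PBE0-D3(BJ)/def2-SVP//B3LYP-D3(BJ)/def2-SVP in the gas phase, in electronic energy, between the separate, relaxed molecules of the two sides. The pair that shares a basis set has a reaction energy of -8.5 kcal/mol at M06-2X/6-311+G(d,p)//B3LYP-D3(BJ)/def2-SVP in the gas phase, in electronic energy, between the separate, relaxed molecules of the two sides and a reaction energy of -7.5 kcal/mol at ωB97X-D/6-311+G(d,p)//B3LYP-D3(BJ)/def2-SVP in the gas phase, in electronic energy, between the separate, relaxed molecules of the two sides. The sequence closes with a reaction energy of -7.6 kcal/mol at ωB97M-V/def2-TZVP//B3LYP-D3(BJ)/def2-SVP in the gas phase, in electronic energy, between the separate, relaxed molecules of the two sides.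

How far does each single point stand from the barrier at the geometry's own level? The sequence starts as before. Set against B3LYP-D3(BJ)/def2-SVP, B3LYP/6-31G(d)//B3LYP-D3(BJ)/def2-SVP raises the barrier, counted from the separated molecules, by 9.3 kcal/mol; both barriers are in electronic energy in the gas phase. For the level on the basis set of the geometry, set against B3LYP-D3(BJ)/def2-SVP, PBE0-D3(BJ)/def2-SVP//B3LYP-D3(BJ)/def2-SVP lowers the barrier, counted from the separated molecules, by 1.7 kcal/mol; both barriers are in electronic energy in the gas phase. Within the pair that shares a basis set, set against B3LYP-D3(BJ)/def2-SVP, M06-2X/6-311+G(d,p)//B3LYP-D3(BJ)/def2-SVP raises the barrier, counted from the separated molecules, by 8.6 kcal/mol; both barriers are in electronic energy in the gas phase. For its other member, set against B3LYP-D3(BJ)/def2-SVP, ωB97X-D/6-311+G(d,p)//B3LYP-D3(BJ)/def2-SVP raises the barrier, counted from the separated molecules, by 9.0 kcal/mol; both barriers are in electronic energy in the gas phase. For the final level of the sequence, set against B3LYP-D3(BJ)/def2-SVP, ωB97M-V/def2-TZVP//B3LYP-D3(BJ)/def2-SVP raises the barrier, counted from the separated molecules, by 9.9 kcal/mol; both barriers are in electronic energy in the gas phase.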